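Which bonds have to be made in `C=C/[CH:4]=[N+:6](/C)[O-:5].CC(C)(Br)[CH:1]=[O:3]>>C=C[C@@H:4]1[N:6](C)[O:5][C@H:1](C(C)(C)Br)[O:3]1`? C4-O3 and O5-C1 are the two to make. As drawn, from left to right, this step is a 1,3-dipolar cycloaddition of a nitrone to a carbonyl group. What are you looking at on the left? The nitrone: C4 carries one hydrogen and a vinyl group and is double-bonded to N6, and N6 bears a formal positive charge, a methyl group and O5, which bears a formal negative charge. And its partner? An aldehyde: C1 carries one hydrogen, is double-bonded to O3, and is joined to a carbon that bears a bromine atom and two methyl groups. Now turn to the product side. You find one molecule there, with a ring of five atoms running C4, N6, O5, C1, O3 and back to C4. What has become of the two double bonds? C4-N6 drops to a single bond, and O3-C1 drops to a single bond. No link between two atoms is gone altogether. The formal charges on N6 and O5 have disappeared. C4 and C1 each carry four different groups in the product, and the drawing fixes the configuration at both. Reaction energies are differences between the separate, relaxed molecules of the two sides; all energies are electronic energies in the gas phase; both levels are run on one set of geometries, from B3LYP-D3(BJ)/def2-SVP. At B3LYP/def2-SVP this step's reaction energy is -4.4 kcal/mol; at B3LYP-D3(BJ)/def2-SVP it is -12.1 kcal/mol: the reaction energy shifts by -7.7 kcal/mol. In this class, with 36 steps counted, the same change of level shifts the reaction energy by -6.6 kcal/mol in the median, by -7.4 kcal/mol to -5.2 kcal/mol in eight of ten; this step is among those counted and lies under that span. Given a further step of the class, the reaction energy at B3LYP-D3(BJ)/def2-SVP is estimated as the one at B3LYP/def2-SVP less 6.6 kcal/mol, with a margin of 1.4 kcal/mol (how far the span above reaches from its median); the margin is on the shift between the two levels alone, not on how accurate either level is. This step by the rule: -4.4 kcal/mol less 6.6 kcal/mol comes to -11.0 kcal/mol; the value computed at B3LYP-D3(BJ)/def2-SVP is -12.1 kcal/mol; 1.1 kcal/mol apart, inside the margin; since the margin is the span's longer side, a step beyond the end nearer the median can still lie inside it.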